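How far along its path from the reactants to the product does the saddle point of this step lie, and where does that place stand among the steps of its class?

The answer starts at the reactant end of the path, where no bond has started to change and each molecule has its drawn structure. The reaction, with labels on the reacting atoms, is `C/[N:6]=[N+:2](\C)[N-:1]C(=O)C(F)(F)F.c1cc([C:3]#[CH:7])co1>>C[N:6]1[N:2](C)[N:1](C(=O)C(F)(F)F)[C:3](c2ccoc2)=[CH:7]1`. As drawn, from left to right, this step is a 1,3-dipolar cycloaddition of an azimine to an alkyne.

The azimine is `C/[N:6]=[N+:2](\C)[N-:1]C(=O)C(F)(F)F`. It is an open chain of three nitrogen atoms, N6, N2 and N1. N6 and N2 are joined by a double bond, N2 and N1 by a single bond. N2 carries the formal positive charge and N1 the formal negative charge. Each of N6 and N2 bears a methyl group. N1 bears a trifluoroacetyl group: the carbonyl carbon is bonded directly to N1, and a trifluoromethyl group sits on that carbonyl carbon.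

The alkyne is `c1cc([C:3]#[CH:7])co1`. Its triple bond joins C3 and C7. C7 is the terminal carbon and bears one hydrogen. C3 bears a furan ring, attached through a ring carbon that is not bonded to the ring oxygen.

The product is `C[N:6]1[N:2](C)[N:1](C(=O)C(F)(F)F)[C:3](c2ccoc2)=[CH:7]1`. Two bonds form, N6-C7 and N1-C3, and no bond breaks as drawn. The nitrogen end with the methyl group, N6, is joined to the hydrogen-bearing carbon C7. The nitrogen end with the trifluoroacetyl group, N1, is joined to the furan-bearing carbon C3. N6-N2 drops to a single bond. C7-C3 drops to a double bond. N2-N1 is drawn as a single bond on both sides of the reaction. The formal charges of the azimine are absent from the drawn product.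

The product has a five-membered ring of N6, N2, N1, C3 and C7, and every group stays on the atom that bore it in the reactants. The same five atoms are the reacting atoms of the step, and at the saddle point they form a ring of five atoms.

Energies are electronic, at B3LYP-D3(BJ)/def2-SVP in the gas phase, counted from the complex of the two partners; how far a bond has come means the share made of its change in Wiberg bond order between the path's two ends. 16.0 kcal/mol up to the saddle point, -55.1 kcal/mol from end to end of the path. The saddle point in numbers: N6-C7 1.92 Å (bond order 0.45) and N1-C3 2.67 Å (bond order 0.13). 27%: so far, on the mean, the two forming bonds have come at the saddle point; over 158 steps of the class, computed alike, the median is 30%, and the middle eight tenths run from 28% to 32%: this step lies at the lower edge of that span, within a point of its end. These steps split at their median reaction energy, -51.5 kcal/mol: the more downhill half has its saddle points at a median of 29%, the other half at 30%: within a point of each other: in this class the two halves do not part; this step is of the more downhill half. Three classes computed alike, in the order of their median reaction energies, each with that median and with the median of how far the bonds have come at its saddle points: this step's class, 158 steps: -51.5 kcal/mol, 30%; a retro-Diels-Alder loss of an alkene from a bicyclooctadiene to an arene, 43 steps: -10.3 kcal/mol, 50%; a loss of carbon dioxide from a 1,3,4-oxathiazol-2-one to a nitrile sulfide, 44 steps: +8.6 kcal/mol, 62%. A next step of this step's class has 2 points to allow for around the class's median: eight of ten or more of its steps keep within that.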